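Nothing here is taken on trust, so the drawing comes first. One partner, `COC(=O)[CH-:6][N+:1](=O)[O-]`, has a formal negative charge on C6, and C6 bears an ester group and a nitro group, the latter through N1. The other partner, `CC/[CH:2]=[CH:3]/[N+:5](=O)[O-]`, has a double bond between C2 and C3; C2 bears an ethyl group, and C3 bears a nitro group through N5. The whole step is drawn as `COC(=O)[CH-:6][N+:1](=O)[O-].CC/[CH:2]=[CH:3]/[N+:5](=O)[O-]>>CC[C@@H:2]([C@@H:6](C(=O)OC)[N+:1](=O)[O-])[CH:3]=[N+:5]([O-])[O-]`.

Now compare the two sides atom by atom. C6-C2 forms. C2-C3 drops to a single bond. C3-N5 rises to a double bond, and the double bond from N5 to oxygen drops to a single bond. The drawing names C2, the carbon bearing the ethyl group, as the atom that takes up C6; C3, the carbon on N5, gets no new partner. On the right, C2 holds the ethyl group, C3, C6 and a hydrogen, while C6 holds the ester group, N1, C2 and a hydrogen. C6 is drawn neutral there, and N5 has a formal positive charge and two oxygens with formal negative charges.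

As drawn, from left to right, this step is a conjugate addition to a nitroalkene.

The drawing settles the connections and nothing else. The terms of every number below need stating: unless something else is named, an energy here is an electronic energy at B3LYP-D3(BJ)/ma-def2-SVP (with p functions on hydrogen) in a conductor-like polarizable continuum model of dimethyl sulfoxide, and a barrier is counted from the complex of the two partners; the geometries were optimised in that medium too. Likewise, bond orders are Wiberg bond orders in the IAO basis. The path has a single stage.

How far apart do C6 and C2 stand near the start of the stretch in which the bonds change, and at what cost in energy? At 2% of the stretch of the path in which the bonds change the electronic energy at B3LYP-D3(BJ)/ma-def2-SVP (with p functions on hydrogen) in a conductor-like polarizable continuum model of dimethyl sulfoxide is 2.4 kcal/mol above the complex of the two partners, with C6-C2 at 2.70 Å (bond order 0.07).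

Where does the transition state lie? The transition state lies at 55% of the stretch of the path in which the bonds change.

How far has the bond change come there? Judged by how far the bond change has come at the transition state, 42% (under 40% early, over 60% late), the transition state is central; the per cent of the stretch says where it lies on the way, which is another measure.

How high is the barrier? The climb comes out as a 6.7 kcal/mol barrier in electronic energy above the complex of the two partners at B3LYP-D3(BJ)/ma-def2-SVP (with p functions on hydrogen) in a conductor-like polarizable continuum model of dimethyl sulfoxide. Beside it stands a 10.3 kcal/mol barrier in electronic energy above the complex of the two partners at ωB97M-V/def2-TZVP//B3LYP-D3(BJ)/ma-def2-SVP (with p functions on hydrogen) in a conductor-like polarizable continuum model of dimethyl sulfoxide.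

Now back to the atoms themselves: what separates C6 from C2 at the transition state, and how much of a bond does the calculation find between them? At 55% of the stretch of the path in which the bonds change the electronic energy at B3LYP-D3(BJ)/ma-def2-SVP (with p functions on hydrogen) in a conductor-like polarizable continuum model of dimethyl sulfoxide is 6.7 kcal/mol above the complex of the two partners, with C6-C2 at 2.13 Å (bond order 0.40).

Note that the point at 55% of that stretch is not the path's end: its energy stands 13.1 kcal/mol above the minimum at the product end of the path. The calculation gives a reaction energy in electronic energy between the minima at the two ends of the path at B3LYP-D3(BJ)/ma-def2-SVP (with p functions on hydrogen) in a conductor-like polarizable continuum model of dimethyl sulfoxide that comes to -6.4 kcal/mol.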